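`[CH:2]#[N+:3][NH-:4].Clc1cccc(C[C:8]#[CH:1])c1`

The bonds change in a ring of five reacting atoms, C2, N3 and N4 from one molecule and C1 and C8 from the other, in the step `[CH:2]#[N+:3][NH-:4].Clc1cccc(C[C:8]#[CH:1])c1>>Clc1cccc(C[c:8]2[nH:4][n:3][cH:2][cH:1]2)c1`. The step drawn here, read from left to right, is a 1,3-dipolar cycloaddition of a nitrile imine to an alkyne. In `[CH:2]#[N+:3][NH-:4]` a chain of three heavy atoms runs from C2 through N3 to N4: C2 carries one hydrogen and a triple bond to N3, N3 carries the positive formal charge, and N4 carries one hydrogen and the negative formal charge. In `[CH:1]#[C:8]Cc1cccc(Cl)c1` the triple bond joins C1, the terminal carbon with its hydrogen, to C8, and C8 carries a methylene group leading to a benzene ring with chlorine in the meta position. The two ends of the three-atom chain meet the two ends of the triple bond, so two bonds form: C2-C1 and N4-C8. The new ring in `Clc1cccc(C[c:8]2[cH:1][cH:2][n:3][nH:4]2)c1` holds N3 and N4 side by side, with the hydrogen still on N4 and the chlorobenzyl group on C8, the carbon next to N4.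

This much can be read from the drawing. What it leaves open is a number: how high does the saddle point between these structures lie, from which starting point is that height counted, and how far does it move when the electronic method changes while the structures stay fixed? What follows is electronic energy at ωB97M-V/def2-TZVP on geometries from B3LYP-D3(BJ)/def2-SVP in the gas phase, with each barrier counted from the separated molecules, wherever nothing else is named. On that footing the saddle point has a barrier of 7.7 kcal/mol at ωB97M-V/def2-TZVP//B3LYP-D3(BJ)/def2-SVP in the gas phase, in electronic energy, above the separated molecules.

The separated molecules are one zero, and the path offers another. At its reactant end the two partners form a complex, a minimum of its own. From there the same saddle point has a barrier of 12.1 kcal/mol at ωB97M-V/def2-TZVP//B3LYP-D3(BJ)/def2-SVP in the gas phase, in electronic energy, above the complex of the two partners. How far apart do the two zeros lie at the level that supplied the geometries? Counted from the complex of the two partners the barrier in electronic energy at B3LYP-D3(BJ)/def2-SVP in the gas phase is 6.1 kcal/mol higher than counted from the separated molecules. The depth of the complex is no sharp number here: in a double-zeta basis close partners borrow each other's basis functions, and that lowers both the complex and the transition state by a few kcal/mol against the separated molecules. The structures now stay as they are, and only the method of the energy evaluation changes. One set of structures, the saddle point and the minima on both sides as optimised at B3LYP-D3(BJ)/def2-SVP, gives a barrier in electronic energy above the separated molecules in the gas phase of 4.3 kcal/mol at B3LYP-D3(BJ)/def2-SVP, 9.0 kcal/mol at B3LYP/6-31G(d), 7.1 kcal/mol at M06-2X/6-311+G(d,p), 9.6 kcal/mol at ωB97X-D/def2-TZVP and 7.7 kcal/mol at ωB97M-V/def2-TZVP. Each entry can be read against the geometry's own level. Taking the entries in turn, from B3LYP-D3(BJ)/def2-SVP to B3LYP/6-31G(d)//B3LYP-D3(BJ)/def2-SVP the barrier, counted from the separated molecules, rises by 4.7 kcal/mol; both barriers are in electronic energy in the gas phase. Next, from B3LYP-D3(BJ)/def2-SVP to M06-2X/6-311+G(d,p)//B3LYP-D3(BJ)/def2-SVP the barrier, counted from the separated molecules, rises by 2.8 kcal/mol; both barriers are in electronic energy in the gas phase. Finally, from B3LYP-D3(BJ)/def2-SVP to ωB97X-D/def2-TZVP//B3LYP-D3(BJ)/def2-SVP the barrier, counted from the separated molecules, rises by 5.3 kcal/mol; both barriers are in electronic energy in the gas phase.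

Where does the step lead? The two ends of the path differ in energy, and the calculation gives that difference at two levels. The step has a -105.2 kcal/mol reaction energy at B3LYP-D3(BJ)/def2-SVP in the gas phase, in electronic energy, between the minima at the two ends of the path. The path ends with a -107.7 kcal/mol reaction energy at ωB97M-V/def2-TZVP//B3LYP-D3(BJ)/def2-SVP in the gas phase, in electronic energy, between the minima at the two ends of the path.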